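The bonds to make and break carry their atom labels in the drawing: `C[CH:6](C)[CH3:9].NO[N:5]=[CH2:7]>>C[C:6](C)=[CH2:9].NO[NH:5][CH3:7]`. Sorted by what happens to the bonds, this step stands with steps that start from two molecules, from a public data set, recomputed alike, in which likewise a carbon-hydrogen bond forms, a hydrogen-nitrogen bond forms, two carbon-hydrogen bonds break, a carbon-carbon single bond becomes a double bond and a carbon-nitrogen double bond becomes a single bond. The sorting looks at the changing bonds and at which of them share an atom, at nothing beyond in the molecules; the members hold up to 9 non-hydrogen atoms. The hydrocarbon partner is isobutane, `C[CH:6](C)[CH3:9]`. Its central carbon C6 carries H6 and three methyl groups, and one of those methyls, built on C9, is the group that gives up H9. The other partner, `[CH2:7]=[N:5]ON`, is a small open-chain molecule: C7 is a methylene end, double-bonded to N5, and N5 carries an oxygen, which in turn carries an amino group. On the nitrogen end of that double bond, C6-H6 breaks and H6-N5 forms. On the carbon end, C9-H9 breaks and H9-C7 forms. In the same step, C6-C9 rises to a double bond and C7-N5 drops to a single bond. At the saddle point, the reacting atoms C6, H6, N5, C7, H9 and C9 form a ring of six atoms. The products are isobutene, `[CH2:9]=[C:6](C)C`, with its new double bond between C6 and C9, and `[CH3:7][NH:5]ON`, in which N5 now bears the former H6 and C7 has become a methyl group carrying the former H9. Counted from the separated molecules: electronic energies, gas phase, geometries from B3LYP-D3(BJ)/def2-SVP throughout. The barrier of this step: 50.5 kcal/mol at B3LYP/def2-SVP; 44.6 kcal/mol at B3LYP-D3(BJ)/def2-SVP; the move, -5.9 kcal/mol. The 54 steps of its class computed alike show -5.8 kcal/mol in the median for that change, eight of ten between -6.6 kcal/mol and -4.8 kcal/mol: this step lies inside that span. What carries over to a next step computed alike is the barrier at B3LYP/def2-SVP plus the class's median, with an allowance of 1.0 kcal/mol, as an estimate of the barrier at B3LYP-D3(BJ)/def2-SVP: eight of ten or more of the counted steps lay inside. If nothing is added, this step's barrier at B3LYP/def2-SVP is 5.9 kcal/mol off the one at B3LYP-D3(BJ)/def2-SVP; once the median is added the distance is 0.1 kcal/mol (the sum: 44.7 kcal/mol): within the allowance. This step belongs to the 54 steps counted.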